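Take the drawing as it stands: `CC(C)/[CH:6]=[S+:8]/[O-:4].C[C:1]#[C:9]C(F)F>>CC(C)[C@H:6]1[S:8][O:4][C:1](C)=[C:9]1C(F)F`. In the sulfine `CC(C)/[CH:6]=[S+:8]/[O-:4]`, C6 carries an isopropyl group and one hydrogen and is double-bonded to S8, which bears a formal plus charge and holds O4, which bears a formal minus charge. In the alkyne `C[C:1]#[C:9]C(F)F`, C1 carries a methyl group and C9 a difluoromethyl group, with the triple bond C9-C1 between them. As drawn, from left to right, this step is a 1,3-dipolar cycloaddition of a sulfine (a thiocarbonyl oxide) to an alkyne. This sulfine has two forms, and this step starts from the one with the larger group on carbon across from the oxygen; its barrier and reaction energy count from that form alone. Two bonds must form: C6-C9 joins the sulfine carbon to the alkyne carbon that carries the difluoromethyl group, and O4-C1 joins the sulfine oxygen to the alkyne carbon that carries the methyl group. C6-S8 drops to a single bond, and C9-C1 becomes a double bond. In the product `C[C:1]1=[C:9](C(F)F)[C@@H:6](C(C)C)[S:8][O:4]1`, the ring through C6, S8, O4, C1 and C9 is new, the formal charges on S8 and O4 are gone, and C6 is a stereocentre. Barriers from the complex of the two partners, in electronic energy, in the gas phase, on geometries optimised at B3LYP-D3(BJ)/def2-SVP. This step's barrier is 18.8 kcal/mol at B3LYP-D3(BJ)/def2-SVP and 22.8 kcal/mol at B3LYP-D3(BJ)/def2-TZVP: it moves by +4.0 kcal/mol. Among the 50 steps of its class computed alike the median move is +4.8 kcal/mol; between +3.8 kcal/mol and +5.7 kcal/mol lie eight of ten: this step lies inside that span. Take the barrier at B3LYP-D3(BJ)/def2-SVP of a next step computed alike and add the median of its class; the barrier at B3LYP-D3(BJ)/def2-TZVP should lie within 1.0 kcal/mol of that: the sum lay that near in eight of ten or more of the steps counted. If nothing is added, this step's barrier at B3LYP-D3(BJ)/def2-SVP is 4.0 kcal/mol off the one at B3LYP-D3(BJ)/def2-TZVP; the sum with the median, 23.6 kcal/mol, is 0.8 kcal/mol off, within the allowance. This step is one of the 50 steps counted.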